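`C[CH:3]([C:2]#N)[C:1](O)(O)[OH:5]`

Which of the bonds O5-C2, C3-C2 and C1-O5 have to be made, and which broken, in `C[CH:3]([C:2]#N)[C:1](O)(O)[OH:5]>>C[CH:3]=[C:1](O)O.N#[C:2][OH:5]`? The steps classed with this one are steps that start from one molecule, taken from two public data sets and computed anew; they share one pattern of bonds with it: a carbon-oxygen bond forms, a carbon-carbon bond breaks, a carbon-oxygen bond breaks and a carbon-carbon single bond becomes a double bond. Of a structure only the changing bonds, and which of them have an atom in common, decide on membership; 10 non-hydrogen atoms is the largest member's size.

O5-C2 has to be made; C3-C2 and C1-O5 have to be broken.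

What does the reactant carry at these atoms? C1 bears three hydroxyl groups, and O5 is the oxygen of one of them. C3 is joined to C1 and bears a hydrogen, a methyl group and the cyano group, whose carbon is C2. C2 is triply bonded to nitrogen.

What links the two atoms of the new bond? O5 and C2 are unbonded in the reactant, and the link between them runs from O5 through C1 and C3 to C2. At the saddle point the reacting atoms form a ring of four atoms: O5, C1, C3 and C2.

What comes out? The step gives two molecules. In `C[CH:3]=[C:1](O)O`, C1-C3 rises to a double bond; C1 now bears two hydroxyl groups, and C3 a methyl group and a hydrogen. In `N#[C:2][OH:5]`, C2 bears the nitrogen and the hydroxyl group of O5.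

Counted from the minimum at the reactant end of the path: electronic energies, gas phase, geometries from B3LYP-D3(BJ)/def2-SVP throughout. Between M06-2X/def2-TZVP and ωB97M-V/def2-TZVP this step's barrier moves by -3.7 kcal/mol: from 73.5 kcal/mol to 69.8 kcal/mol. In its class, 343 steps computed alike, the same change comes to -2.2 kcal/mol in the median and to between -3.1 kcal/mol and -0.5 kcal/mol in eight of ten: this step lies under the lower end of that span. For a next step of this class computed alike, add the class's median to its barrier at M06-2X/def2-TZVP and allow 1.7 kcal/mol either way for the barrier at ωB97M-V/def2-TZVP: eight of ten or more of the counted steps lay inside. If nothing is added, this step's barrier at M06-2X/def2-TZVP is 3.7 kcal/mol off the one at ωB97M-V/def2-TZVP; adding the median gives 71.3 kcal/mol and leaves 1.5 kcal/mol: within the allowance; the allowance is the greater distance from the median to an end of the span, so a step past the end nearer the median may still lie within it. This step is one of the 343 steps counted.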